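`C[N:4]=[N+:6]=[N-:9].c1ccc(C[C:2]#[CH:1])nc1>>C[n:4]1[n:6][n:9][cH:1][c:2]1Cc1ccccn1`

`C=C[N:4]=[N+:6]=[N-:9].c1ccc(C[C:2]#[CH:1])nc1>>C=C[n:4]1[n:6][n:9][cH:1][c:2]1Cc1ccccn1`

The pair shown is made of two reactions of a single class: from left to right as drawn, a 1,3-dipolar cycloaddition of an azide to an alkyne each time.

One group is swapped between the two drawings: the methyl member has a methyl group on N4, the vinyl member a vinyl group on N4. On the left of each reaction stand two molecules. One is the azide, a straight chain of N4, N6 and N9 with a formal plus charge on N6 and a formal minus charge on N9. The other is the alkyne partner, a pyridine ring whose carbon beside the ring nitrogen carries a methylene link to C2, and C2 is triple-bonded to C1, the end carbon with its hydrogen. On the right of each reaction stands one molecule, a five-membered ring built from N4, N6, N9, C1 and C2, with the methylene and its pyridine on C2. Two bonds are new on the right: N4-C2 and N9-C1 form. The triple bond C2-C1 is lost. Gone as well are the azide's two cumulated double bonds and both formal charges. The changed group sits directly on an atom whose bonds change: on the left it hangs on the azide end N4, and on the right on the ring atom N4, which is bonded to C2.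

Which member has the lower, that is the more negative, reaction energy is said only for differences above 1.0 kcal/mol; the structures of reactants and products were optimised once, in the gas phase, and both media use them; neither the kind of energy nor the level changes: each number is an electronic reaction energy at B3LYP-D3(BJ)/def2-SVP; a reaction energy is, for both members, the difference between the separate, relaxed molecules of the two sides, left-hand side subtracted from right-hand side.

In the gas phase the reaction energy of the methyl member is -77.1 kcal/mol and that of the vinyl member -73.5 kcal/mol; the difference comes to 3.6 kcal/mol, and the lower value belongs to the methyl member.

In a conductor-like polarizable continuum model of acetonitrile, -78.9 kcal/mol is computed as the reaction energy of the methyl member, -75.3 kcal/mol as that of the vinyl member; the two differ by 3.6 kcal/mol, with the methyl member the lower.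

On paper, the vinyl member's reaction forwards and the methyl member's backwards add up to an exchange, whose energy is the vinyl member's reaction energy less the methyl member's.

The methyl member's reaction energy shifts by -1.8 kcal/mol between the gas phase and the conductor-like model of acetonitrile; the vinyl member's shifts by -1.8 kcal/mol: the difference stays at +3.6 kcal/mol, the same to the tenth.

In this class, where 420 pairs of 327 reactions are counted, the median sizes are 1.2 kcal/mol for the shift of a reaction energy and 0.4 kcal/mol for the change of a difference; in eight pairs out of ten the change stays at 1.0 kcal/mol or less; for the 264 pairs that can be ranked in the gas phase, the ranking in the conductor-like model of acetonitrile is the same in 215, reversed in 1 and too close to call in 48; this pair was itself counted.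

If the pair is a new one of this class, no correction is applied: the difference in the gas phase is taken over in the conductor-like model of acetonitrile, and eight times out of ten that misses by 1.0 kcal/mol or less; the lower member stays the lower in 215 of 264 pairs that can be ranked; for a single reaction energy the median shift is 1.2 kcal/mol, two times the difference's 0.4 kcal/mol or more; the counts compare one setting with the other and give no verdict on the continuum model.

In this pair the difference is the same to the tenth at both settings, within the rule's 1.0 kcal/mol; the ranking is the same both times: the methyl member lies lower in the gas phase and in the conductor-like model of acetonitrile.

How often such an estimate holds was counted on some computed cases of the class; for further cases it may hold less often.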